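`CCC/C(C)=[C:7]1\[CH2:4][C:6](=O)[O:3]1`

Question: what happens to the bonds C4-C6 and O3-C7 in the step `CCC/C(C)=[C:7]1\[CH2:4][C:6](=O)[O:3]1>>CCCC(C)=[C:7]=[CH2:4].O=[C:6]=[O:3]`, and what barrier does the calculation give for it?

As drawn, from left to right, this step is a loss of carbon dioxide from a 4-alkylidene beta-lactone to an allene.

Two bonds have to break, C4-C6 and O3-C7. The reactant is a four-membered lactone ring of C7, C4, C6 and O3. C4 is a methylene carbon with two hydrogens, lying between C7 and C6. C6 is the carbonyl carbon, bearing a doubly bonded oxygen outside the ring and the ring oxygen O3, which links C6 to C7. C7 carries, outside the ring, a double bond to a carbon that bears a methyl group and a propyl group. Breaking C4-C6 and O3-C7 opens the ring in two places and divides it into two fragments, one holding C4 and C7, the other C6 and O3. C4-C7 rises to a double bond, so C7 now bears two double bonds and no other substituent, and C4 ends as the terminal methylene of the allene. C6-O3 rises to a double bond, and C6 with its two oxygens leaves as carbon dioxide.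

Electronic energies in the gas phase, barriers from the reactant at its lowest located minimum; both levels on geometries from B3LYP-D3(BJ)/def2-SVP. 49.5 kcal/mol at M06-2X/def2-TZVP, 48.6 kcal/mol at ωB97M-V/def2-TZVP: this step's barrier moves by -0.9 kcal/mol between the two. In its class, 60 steps computed alike, the same change comes to -1.1 kcal/mol in the median and to between -1.4 kcal/mol and -0.7 kcal/mol in eight of ten: this step lies inside that span. What carries over to a next step computed alike is the barrier at M06-2X/def2-TZVP plus the class's median, with an allowance of 0.4 kcal/mol, as an estimate of the barrier at ωB97M-V/def2-TZVP: in the class itself that held for eight of ten or more of the steps. Left as it stands, this step's 49.5 kcal/mol at M06-2X/def2-TZVP lies 0.9 kcal/mol from its barrier at ωB97M-V/def2-TZVP; the class's median added gives a sum of 48.4 kcal/mol, 0.2 kcal/mol away: within the allowance. This step is one of the 60 steps counted.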